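`C[N+:1](=[CH2:4])[N-:5]C(=O)C(F)(F)F.COC(=O)C[C:2]#[CH:9]`

On the left-hand partner, N1 carries a methyl group, is double-bonded to C4, a methylene end, and is single-bonded to N5. The drawing puts a formal plus charge on N1 and a formal minus charge on N5. N5 carries the trifluoroacetyl group: its carbonyl carbon is bonded straight to N5, and three fluorines sit on the next carbon along. On the other partner, the reacting atoms are the two carbons of a triple bond. C9 is the terminal carbon with its one hydrogen, and C2 carries a methylene group that leads on to the methyl ester group. The step as drawn is `C[N+:1](=[CH2:4])[N-:5]C(=O)C(F)(F)F.COC(=O)C[C:2]#[CH:9]>>COC(=O)C[C:2]1=[CH:9][CH2:4][N:1](C)[N:5]1C(=O)C(F)(F)F`. The step drawn here, read from left to right, is a 1,3-dipolar cycloaddition of an azomethine imine to an alkyne.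

Two bonds form. C4-C9 joins the methylene end to the terminal alkyne carbon, and N5-C2 joins the nitrogen bearing the trifluoroacetyl group to the inner alkyne carbon. In the drawing, C4-N1 drops to a single bond, and C9-C2 goes from a triple bond to a double bond. The product is drawn with a five-membered ring, and the ester group stays outside that ring on its methylene arm.

Now to the calculation: here the level is B3LYP-D3(BJ)/def2-SVP in the gas phase, energies are told in electronic energy and a barrier is measured from the complex of the two partners, save where something else is named. Bond orders are Wiberg bond orders in the IAO basis. The pairs to watch are C4 with C9 and N5 with C2: in the calculation, at 3% of the stretch of the path in which the bonds change, the electronic energy at B3LYP-D3(BJ)/def2-SVP in the gas phase is 7.1 kcal/mol above the complex of the two partners, with C4-C9 at 2.55 Å (bond order 0.08), N5-C2 at 2.73 Å (0.05).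

How high is the top of the climb? The calculation gives a barrier of 13.6 kcal/mol in electronic energy above the complex of the two partners at B3LYP-D3(BJ)/def2-SVP in the gas phase. Beside that figure stands a barrier of 17.3 kcal/mol in electronic energy above the complex of the two partners at ωB97M-V/def2-TZVP//B3LYP-D3(BJ)/def2-SVP in the gas phase.

Where on the way does the transition state lie? The transition state comes at 31% of the stretch of the path in which the bonds change. At the transition state the two forming bonds stand, on average, at 29% of their change in bond order; under 40% counts as early and over 60% as late, so it is early; the per cent of the stretch measures something else, the place on the way. Which of the two new bonds has come further there? C4-C9 is further along than N5-C2 at the transition state.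

Do C4-C9 and N5-C2 change together or one after the other? Along the path C4-C9 changes before N5-C2. Along the path the bonds change in one stage. And where does each new bond pass the middle of its change? C4-C9 has made half of its change by 36% of the stretch of the path in which the bonds change, and N5-C2 has made half of its change by 64% of that stretch.

Read C4-C9 and N5-C2 once more: at 98% of the stretch of the path in which the bonds change, the electronic energy at B3LYP-D3(BJ)/def2-SVP in the gas phase is 34.3 kcal/mol below the complex of the two partners, with C4-C9 at 1.52 Å (bond order 1.00), N5-C2 at 1.59 Å (0.93). The point at 98% of that stretch is not the path's end: its energy stands 13.0 kcal/mol above the minimum at the product end of the path. The calculation gives a reaction energy that comes to -47.3 kcal/mol in electronic energy between the minima at the two ends of the path at B3LYP-D3(BJ)/def2-SVP in the gas phase.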